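`c1cc([CH2:4]/[CH:3]=[CH:7]\[CH:1]=[CH:6]/[CH:8]=[CH2:9])co1>>c1cc(/[CH:4]=[CH:3]/[CH:7]=[CH:1]\[CH:6]=[CH:8]/[CH3:9])co1`

`C1CC([CH2:4]/[CH:3]=[CH:7]\[CH:1]=[CH:6]/[CH:8]=[CH2:9])C1>>C1CC(/[CH:4]=[CH:3]/[CH:7]=[CH:1]\[CH:6]=[CH:8]/[CH3:9])C1`

The two reactions shown share their class: either one, taken from left to right as drawn, is a [1,7]-sigmatropic hydrogen shift. The 3-furyl member and the cyclobutyl member share an open chain of seven carbon atoms, joined in the sequence C4, C3, C7, C1, C6, C8, C9, and the hydrogen atom H4. On the left-hand side of each reaction, C4 carries two hydrogen atoms, one of them H4, and C9 is a methylene end. On the right-hand side, C4 carries one hydrogen atom and C9 is a methyl end that includes H4. In both reactions, H4-C9 forms and H4-C4 breaks. C4-C3, C7-C1 and C6-C8 each rises to a double bond, while C3-C7, C1-C6 and C8-C9 each drops to a single bond. The one group that differs is the ring on C4. In the 3-furyl member it is a five-membered ring of four carbon atoms and one oxygen atom, and the ring carbon bonded to C4 is separated from the oxygen atom by one further ring carbon. In the cyclobutyl member it is a four-membered ring of carbon atoms. On both sides of each reaction, this group sits directly on C4, an atom whose bonds change, at the chain end opposite C9.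

Structures are not part of the comparison: reactants and products are the gas-phase ones in both media; two reaction energies within 1.0 kcal/mol of each other are too close to call; otherwise the more negative one is named as the lower; the four reaction energies are electronic energies, computed at B3LYP-D3(BJ)/def2-SVP; one definition serves both members: right-hand side less left-hand side, taken between the reactant and the product, each at its lowest located minimum. Taken in the gas phase, the reaction energy is -8.4 kcal/mol in the 3-furyl member's case and -3.4 kcal/mol in the cyclobutyl member's: a difference of 5.0 kcal/mol, and the 3-furyl member lies lower. In a conductor-like polarizable continuum model of toluene the 3-furyl member shows a reaction energy of -8.6 kcal/mol, the cyclobutyl member one of -3.5 kcal/mol, so that the 3-furyl member lies 5.1 kcal/mol lower. Run the cyclobutyl member's reaction forwards and the 3-furyl member's backwards, on paper: the energy of that exchange is the cyclobutyl member's reaction energy less the 3-furyl member's. The shifts from the gas phase to the conductor-like model of toluene are -0.2 kcal/mol (the 3-furyl member) and -0.1 kcal/mol (the cyclobutyl member); that takes the difference from +5.0 kcal/mol to +5.1 kcal/mol: a change of 0.1 kcal/mol. Within the class (140 counted pairs from 63 reactions), one reaction energy shifts by 0.1 kcal/mol and a pair's difference by 0.1 kcal/mol (median sizes); in eight pairs out of ten the difference changes by 0.3 kcal/mol at most; for the 90 pairs that can be ranked in the gas phase, the ranking in the conductor-like model of toluene is the same in 88, reversed in none and too close to call in 2; that count includes this pair. If a further pair from the class is to be judged, take the difference as it stands in the gas phase and use that value in the conductor-like model of toluene: eight pairs out of ten stay within 0.3 kcal/mol; the lower member stays the lower in 88 of 90 pairs that can be ranked; here the difference is no steadier than a single reaction energy, whose median shift is 0.1 kcal/mol against 0.1 kcal/mol; whether the continuum model is right in itself, these counts do not say. In this pair the difference changes by 0.1 kcal/mol, within the rule's 0.3 kcal/mol; and the 3-furyl member keeps the lower reaction energy from the gas phase to the conductor-like model of toluene.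

How often such an estimate holds was counted on some computed cases of the class; for further cases it may hold less often.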